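Bonds to settle in `C/[CH:9]=[S+:5]/[O-:1].C[C:7]#[C:3]C>>C[C@@H:9]1[S:5][O:1][C:3](C)=[C:7]1C`: C9-C7 has to form, O1-C3 has to form, C9-S5 drops to a single bond, and C7-C3 drops to a double bond. Two bonds form; none breaks.

Now the partners, one at a time. In `C/[CH:9]=[S+:5]/[O-:1]` the chain runs from a methyl group through C9 to S5 and on to O1. C9 carries that methyl group and one hydrogen, C9-S5 is drawn double, S5 bears a formal plus charge and O1 a formal minus charge. The three atoms C9, S5 and O1 make an open chain, and its two ends, C9 and O1, are the atoms that take on new bonds. In `C[C:7]#[C:3]C` the triple bond C7-C3 has one methyl group on each carbon.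

Join the ends: C9 goes to C7, O1 goes to C3, and S5 stays between C9 and O1. Walk around `C[C:3]1=[C:7](C)[C@H:9](C)[S:5][O:1]1`: C9, S5, O1, C3, C7 and back to C9, a ring of five as drawn, with sulfur and oxygen next to each other.

What each atom ends up as: the formal charges on S5 and O1 are gone from the drawing, and S5 is a neutral sulfur with two single bonds, to C9 and O1. O1 links S5 to C3. C3 and C7 keep their methyl groups and stay joined by a double bond inside the ring. C9 has become a stereocentre with hydrogen, a methyl group, S5 and C7 on it, and the product is drawn as one enantiomer.

At the saddle point the reacting atoms form a ring of five atoms. How high is it?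

Energies are electronic, at B3LYP-D3(BJ)/def2-SVP; the barrier is counted from the complex of the two partners; each number in a solvent rests on single points at the gas-phase geometries and is set against the gas phase; 0.5 kcal/mol or less counts as about the same.

For this ring closure the calculation finds a barrier of 19.9 kcal/mol in the gas phase.

Acetonitrile raises the barrier by 1.7 kcal/mol in the conductor-like model and raises it by 1.7 kcal/mol in SMD.

Toluene raises the barrier by 0.9 kcal/mol in the conductor-like model and raises it by 0.9 kcal/mol in SMD.

In the conductor-like model the barrier comes out 0.8 kcal/mol higher in acetonitrile than in toluene.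

By charge is meant the IAO charge.

The labelled atoms are O1, S5 and C9 of `C/[CH:9]=[S+:5]/[O-:1]` and C3 and C7 of `C[C:7]#[C:3]C`; at them C9-C7 and O1-C3 form, C9-S5 drops to a single bond, C7-C3 drops to a double bond, and S5-O1 is drawn single on both sides.

The labelled atoms bear 0.36 e less charge, whatever its sign, at the transition state than at the reactant end of the path.

In every 100 steps computed alike whose labelled atoms bear over 0.10 e less charge, signs aside, at the transition state, acetonitrile in the conductor-like model lowers the barrier in 31, raises it in 32 and leaves it about the same in 37: this step belongs to the 32 with the higher barrier; in SMD acetonitrile raises this step's barrier. The def2-SVP basis is too small for the bonds of oxidised sulfur. With the geometries unchanged, a better level, ωB97M-V/def2-TZVP, gives this step a gas-phase barrier of 27.1 kcal/mol.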